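Check the drawing, and only the drawing, to begin with: `Fc1cc(F)c[n:5]c1.C[C:1](=[O:2])[O:6][OH:4]>>Fc1cc(F)c[n+:5]([O-:4])c1.C[C:1]([OH:2])=[O:6]`. The ring nitrogen N5 carries no substituent, and a ring carbon bearing hydrogen stands on each side of it. The two fluorine atoms sit on the next carbons round the ring. On the other partner, O4 carries H4 and is joined to O6. O6 in turn is joined to C1, which carries a methyl group and the carbonyl oxygen O2. As drawn, from left to right, this step is an oxidation of a pyridine at nitrogen to its N-oxide by a peracid. The drawing demands that N5-O4 and H4-O2 form, and that O4-H4 and O4-O6 break. It also shows that C1-O2 drops to a single bond and O6-C1 rises to a double bond.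

What might these structures lead one to expect? The forecaster reasoned that the two fluorine atoms would weaken N5 as a nucleophile and raise the barrier. It reasoned that the weak peroxide bond O4-O6 would stretch as the main event alongside the forming N5-O4 bond. The forecaster expected the shift of H4 onto O2 to be a cheap late adjustment. So O4-O6 should change before H4-O2. The forecaster pictured a central transition state and a path that would divide into a heavy-atom stage and then a proton-shift stage.

All of that needs testing against the calculation. Unless something else is named, an energy here is an electronic energy at B3LYP-D3(BJ)/def2-SVP in the gas phase and a barrier is counted from the complex of the two partners. By bond order is meant the Wiberg bond order in the IAO basis.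

How far apart are N5 and O4 near the start of the stretch, and how long is O4-O6 there? At 3% of the stretch of the path in which the bonds change, the electronic energy at B3LYP-D3(BJ)/def2-SVP in the gas phase is 16.7 kcal/mol above the complex of the two partners, with N5-O4 at 2.16 Å (bond order 0.10), H4-O2 at 1.73 Å (0.10), O4-H4 at 0.99 Å (0.74), O4-O6 at 1.51 Å (0.87).

Where, then, does the saddle point lie? The transition state comes at 51% of the stretch of the path in which the bonds change. The blind forecast that the transition state would be central does not hold: the four forming and breaking bonds have made 33% of their change in bond order at the transition state, on average: by that measure (under 40% early, over 60% late) it is early; where it lies on the way, in per cent of the stretch, is another measure.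

And how high is it? The calculation sets a 33.7 kcal/mol barrier in electronic energy above the complex of the two partners at ωB97M-V/def2-TZVP//B3LYP-D3(BJ)/def2-SVP in the gas phase beside a 28.2 kcal/mol barrier in electronic energy above the complex of the two partners at B3LYP-D3(BJ)/def2-SVP in the gas phase. The blind forecast of 20.0 kcal/mol for the barrier in electronic energy above the complex of the two partners at B3LYP-D3(BJ)/def2-SVP in the gas phase turned out 8.2 kcal/mol too low.

Do O4-O6 and H4-O2 change together, or one after the other? The blind forecast that O4-O6 would change before H4-O2 along the path holds: along the path O4-O6 changes before H4-O2. On the path's own scale, O4-O6 reaches half of its change at 45% of the stretch of the path in which the bonds change, while H4-O2 reaches half of its change at 78% of that stretch.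

Does O4-H4 keep pace with N5-O4? Along the path O4-H4 lags behind N5-O4.

And how do O4-O6 and O4-H4 compare at the saddle point itself? O4-O6 is further along than O4-H4 at the transition state.

One stage or two? The blind forecast that the path would run in two stages does not hold: the path has a single stage.

Where do H4 and the bonds to it stand beyond the saddle point, and what remains of O4-O6? At 75% of the stretch of the path in which the bonds change, the electronic energy at B3LYP-D3(BJ)/def2-SVP in the gas phase is 22.2 kcal/mol above the complex of the two partners, with N5-O4 at 1.56 Å (bond order 0.84), H4-O2 at 1.41 Å (0.32), O4-H4 at 1.12 Å (0.54), O4-O6 at 2.12 Å (0.16).

The path goes on beyond the point at 75% of that stretch: the energy there is still 49.6 kcal/mol above the minimum at the product end of the path. The calculation gives a reaction energy of -27.4 kcal/mol in electronic energy between the minima at the two ends of the path at B3LYP-D3(BJ)/def2-SVP in the gas phase.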